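`O=C1CC[N+:1](=[CH2:5])[N-:9]1.CC(C)(C)[C:3]#[CH:8]>>CC(C)(C)[C:3]1=[CH:8][CH2:5][N:1]2CCC(=O)[N:9]21`

`O=C1CC[N+:1](=[CH2:5])[N-:9]1.COB(OC)[C:3]#[CH:8]>>COB(OC)[C:3]1=[CH:8][CH2:5][N:1]2CCC(=O)[N:9]21`

The two reactions shown share their class: either one, taken from left to right as drawn, is a 1,3-dipolar cycloaddition of an azomethine imine to an alkyne.

The tert-butyl member and the dimethoxyboryl member start from one and the same azomethine imine, `[CH2:5]=[N+:1]1CCC(=O)[N-:9]1`: a five-membered ring with a carbonyl group, in which the formally positive N1 carries the exocyclic methylene end C5, and the formally negative N9 is bonded to N1 and to the carbonyl carbon. The other molecule on the left-hand side is an alkyne with a hydrogen on C8 and the varied group on C3: `[CH:8]#[C:3]C(C)(C)C` in the tert-butyl member, `[CH:8]#[C:3]B(OC)OC` in the dimethoxyboryl member. On the right-hand side stands a single molecule, `CC(C)(C)[C:3]1=[CH:8][CH2:5][N:1]2CCC(=O)[N:9]12` for the tert-butyl member and `COB(OC)[C:3]1=[CH:8][CH2:5][N:1]2CCC(=O)[N:9]12` for the dimethoxyboryl member. It has a new five-membered ring of N1, C5, C8, C3 and N9, which shares the N1-N9 bond with the original ring. Two bonds form: C5-C8 and N9-C3. C5-N1 drops to a single bond, C8-C3 goes from a triple to a double bond, and the formal charges on N1 and N9 are gone. The one group that is changed is the tert-butyl group, replaced by the dimethoxyboryl group. On the left-hand side it sits on C3, an atom of the triple bond; on the right-hand side it sits on C3 as well, now a ring atom: on each side, directly on an atom whose bonds change.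

Neither the kind of energy nor the medium changes: each number is an electronic reaction energy in the gas phase; the four numbers rest on the structures optimised at B3LYP-D3(BJ)/def2-SVP; one definition serves both members: right-hand side less left-hand side, taken between the separate, relaxed molecules of the two sides; which member has the lower, that is the more negative, reaction energy is said only for differences above 1.0 kcal/mol.

The tert-butyl member has a reaction energy of -56.0 kcal/mol at M06-2X/def2-TZVP, the dimethoxyboryl member one of -52.8 kcal/mol; the difference comes to 3.2 kcal/mol, and the lower value belongs to the tert-butyl member.

For the reaction energy at ωB97M-V/def2-TZVP the calculation returns -59.5 kcal/mol for the tert-butyl member and -55.7 kcal/mol for the dimethoxyboryl member; the difference comes to 3.8 kcal/mol, and the lower value belongs to the tert-butyl member.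

Run the dimethoxyboryl member's reaction forwards and the tert-butyl member's backwards, on paper: the energy of that exchange is the dimethoxyboryl member's reaction energy less the tert-butyl member's.

The step from M06-2X/def2-TZVP to ωB97M-V/def2-TZVP changes the reaction energy of the tert-butyl member by -3.5 kcal/mol and that of the dimethoxyboryl member by -2.9 kcal/mol; that takes the difference from +3.2 kcal/mol to +3.8 kcal/mol: a change of 0.6 kcal/mol.

Within the class (263 counted pairs from 257 reactions), one reaction energy shifts by 3.2 kcal/mol and a pair's difference by 0.3 kcal/mol (median sizes); in eight pairs out of ten the difference changes by 0.6 kcal/mol at most; a lower member can be named at M06-2X/def2-TZVP in 212 pairs: at ωB97M-V/def2-TZVP the same member is lower in 202, the other in none, and the call is too close in 10; this pair is one of the pairs counted for the class.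

On a further pair from this class, take the difference at ωB97M-V/def2-TZVP to be its value at M06-2X/def2-TZVP: within 0.6 kcal/mol of that value eight times out of ten; the lower member stays the lower in 202 of 212 pairs that can be ranked; for a single reaction energy the median shift is 3.2 kcal/mol: at least twice a difference's 0.3 kcal/mol; whether either level is right in itself, these counts do not say.

Held against that rule, this pair's difference changes by 0.6 kcal/mol, within the rule's 0.6 kcal/mol; the ranking is the same both times: the tert-butyl member lies lower at M06-2X/def2-TZVP and at ωB97M-V/def2-TZVP.

How often such an estimate holds was counted on some computed cases of the class; for further cases it may hold less often.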